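The reaction as drawn is `O=C(Nc1nc(-c2cccc(C(F)(F)F)c2F)cs1)c1cnc(N2CCN[CH:7]C2)c(Cl)c1.N#C[CH:1]=[CH2:2]>>N#C[CH:1][CH2:2][C@H:7]1CN(c2ncc(C(=O)Nc3nc(-c4cccc(C(F)(F)F)c4F)cs3)cc2Cl)CCN1`. In the substrate, C7 is the radical centre. It is a ring carbon of the piperazine and carries one hydrogen. One of its ring neighbours is the nitrogen bearing hydrogen; the other is a methylene group, which is joined to the nitrogen on the pyridine ring. The chlorine, the amide and the thiazole with its fluorinated aryl group all lie beyond that pyridine nitrogen link, several bonds from C7. In the acrylonitrile, C1 carries the cyano group and one hydrogen, while C2 is the methylene end. In kind, the step is an attack of a carbon radical on an alkene that bears an acceptor group. C7-C2 forms, and C2-C1 becomes a single bond. In the product, the radical centre is C1, which keeps the cyano group, and C7 bears the new side chain.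

How far apart do C7 and C2 stand at the saddle point, and how does C2-C1 there compare with the same bond in the alkene and in the product? The calculation places C7-C2 measuring 2.41 Å in the transition structure, with C2-C1 of length 1.35 Å in the transition structure. The structures on the two sides have C2-C1 measuring 1.33 Å at the path's start and C2-C1 measuring 1.49 Å at the end of the path. That same product structure has C7-C2 of length 1.55 Å at the path's end.

What is the barrier, and what is the reaction energy? For the energies, counting starts at the two partners' complex, with gas-phase electronic energy. A neural network potential named OrbMol v2 provided both energies and geometries. The calculated climb for this step is a 1.1 kcal/mol barrier. The step closes with a reaction energy of -21.8 kcal/mol between the minima at either end. The barrier starts from one conformer and arrangement of the partners, and a lower one may exist. The potential imitates ωB97M-V/def2-TZVPD.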